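In the nitrone `[CH2:5]=[N+:8]([O-:7])CC` the nitrogen N8 carries an ethyl group and a formal positive charge, and it is bonded to the oxygen O7, which carries a formal negative charge. The carbon C5 is an unsubstituted methylene end, with two hydrogens and a double bond to N8. In the alkyne `C[C:9]#[C:1]Br` the triple bond C1-C9 has two different ends: C1 bears a bromine atom, C9 bears a methyl group, and neither carries a hydrogen. The step as drawn is `CC[N+:8](=[CH2:5])[O-:7].C[C:9]#[C:1]Br>>CC[N:8]1[CH2:5][C:1](Br)=[C:9](C)[O:7]1`. As drawn, from left to right, this step is a 1,3-dipolar cycloaddition of a nitrone to an alkyne.

The labels say which end of the nitrone meets which end of the alkyne. Two bonds form: C5-C1 joins the methylene carbon to the bromine-bearing carbon, and O7-C9 joins the oxygen to the methyl-bearing carbon. Each alkyne carbon thus takes one new partner from the nitrone. C5-N8 drops to a single bond, and C1-C9 drops to a double bond. No hydrogen moves in this step, and the bonds to the ethyl group, the methyl group and the bromine atom stay as drawn. What is new in the product is a five-membered ring holding N8, C5, C1, C9 and O7, with its one double bond between the two former alkyne carbons. The formal charges on N8 and O7 are absent from this neutral ring, C5 now has single bonds to two ring neighbours, and C1 and C9 each carry their original substituent on the ring double bond.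

Electronic energies in the gas phase, barriers from the separated molecules; both levels on geometries from B3LYP-D3(BJ)/def2-SVP. Between B3LYP-D3(BJ)/def2-SVP and B3LYP-D3(BJ)/def2-TZVP this step's barrier moves by +4.0 kcal/mol: from 7.2 kcal/mol to 11.2 kcal/mol. That move has a median of +4.6 kcal/mol in its class (194 steps computed alike) and runs from +3.8 kcal/mol to +5.4 kcal/mol in eight of ten: this step lies inside that span. What to allow for on a next step of this class computed alike: 0.8 kcal/mol around the barrier at B3LYP-D3(BJ)/def2-SVP with the class's median added, as in eight of ten or more of these steps. Held against this step: the sum, 11.8 kcal/mol, lies 0.6 kcal/mol from the barrier at B3LYP-D3(BJ)/def2-TZVP, 11.2 kcal/mol: inside the allowance.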